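`C=C[C:9]#[N+:8][O-:7].CCS(=O)(=O)[C:3]#[N:2]`

Notes to self, for a slow reread later. The ring to keep in view has five atoms: C9, N8 and O7 come from one molecule, C3 and N2 from the other. The reaction as drawn: `C=C[C:9]#[N+:8][O-:7].CCS(=O)(=O)[C:3]#[N:2]>>C=C[c:9]1[n:8][o:7][c:3](S(=O)(=O)CC)[n:2]1`. The step drawn here, read from left to right, is a 1,3-dipolar cycloaddition of a nitrile oxide to a nitrile.

Reading the left side: `C=C[C:9]#[N+:8][O-:7]` is the nitrile oxide. Its chain runs C9, N8, O7, with a formal plus charge on N8 and a formal minus charge on O7, and C9 also carries a vinyl group. The nitrile is `CCS(=O)(=O)[C:3]#[N:2]`. Its C3 is triply bonded to N2 and carries the ethylsulfonyl group through sulfur. The right side, `C=C[c:9]1[n:8][o:7][c:3](S(=O)(=O)CC)[n:2]1`, holds one five-membered ring. Going round it, the atoms run C9, N8, O7, C3, N2 and back to C9. The vinyl group stays on C9 and the ethylsulfonyl group stays on C3.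

Two bonds form, C9-N2 and O7-C3. Each one joins an end of the chain to an end of the nitrile's triple bond. C9-N8 and N2-C3 stand as triple bonds on the left and as ring bonds on the right. The formal charges on N8 and O7 are gone on the right. No hydrogen atom moves and nothing leaves: every atom on the left turns up on the right.

Ground rules for the numbers: unless something else is named, an energy here is an electronic energy at B3LYP-D3(BJ)/def2-SVP in the gas phase, and a barrier is counted from the complex of the two partners. For the bonds, the bond orders are of Wiberg's kind, in the IAO basis.

Now along the path, starting from the reactant end. Where does the transition state lie? The transition state lies at 33% of the stretch of the path in which the bonds change. The bonds to read there are C9-N2 and O7-C3. 33% into the stretch of the path in which the bonds change, the electronic energy at B3LYP-D3(BJ)/def2-SVP in the gas phase stands at 14.0 kcal/mol above the complex of the two partners; C9-N2 is 2.07 Å long (bond order 0.30), O7-C3 is 2.19 Å long (0.23).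

How high is the barrier? The calculation arrives at a 14.0 kcal/mol barrier in electronic energy above the complex of the two partners at B3LYP-D3(BJ)/def2-SVP in the gas phase. Right beside it stands a 16.3 kcal/mol barrier in electronic energy above the complex of the two partners at ωB97M-V/def2-TZVP//B3LYP-D3(BJ)/def2-SVP in the gas phase.

How far have the two forming bonds come at the transition state? The two forming bonds have made 22% of their change in bond order at the transition state, on average: by that measure (under 40% early, over 60% late) it is early; where it lies on the way, in per cent of the stretch, is another measure. The path runs in one stage.

Then C9-N2 and O7-C3 again, on the other side of the transition state. 73% into the stretch of the path in which the bonds change, the electronic energy at B3LYP-D3(BJ)/def2-SVP in the gas phase stands at 11.9 kcal/mol below the complex of the two partners; C9-N2 is 1.56 Å long (bond order 0.95), O7-C3 is 1.81 Å long (0.67). Note that the point at 73% of that stretch is not the path's end: its energy stands 35.4 kcal/mol above the minimum at the product end of the path. The step as a whole comes with a -47.3 kcal/mol reaction energy in electronic energy between the minima at the two ends of the path at B3LYP-D3(BJ)/def2-SVP in the gas phase.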